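Study note, for later. The forecaster saw the structures, the bonds that change, the level, the medium and the question asked; it saw no number from the calculation. The step as drawn: `C[C:3](=[O:4])/[CH:7]=[C:5](/C1CCCC1)[CH3:2]>>C/[C:3]([OH:4])=[CH:7]/[C:5](C1CCCC1)=[CH2:2]`. As drawn, from left to right, this step is a [1,5] sigmatropic shift of hydrogen from a methyl group, cis to the carbonyl group, to the oxygen of an enone or enal, giving a dienol.

Reading the labels: C5 carries the cyclopentyl group and the methyl carbon C2, and H2 is one of the hydrogens on C2. C7 bears one hydrogen and joins C5 to C3. C3 carries a methyl group of its own and the carbonyl oxygen O4. On the left of the arrow C5-C7 and C3-O4 are drawn double; on the right C2-C5 and C7-C3 are drawn double, and O4 bears the former H2. H2-C2 breaks and H2-O4 forms. C3-O4 drops to a single bond, C5-C7 drops to a single bond, C7-C3 rises to a double bond and C2-C5 rises to a double bond.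

The forecaster reasoned that a pericyclic shift of this kind would be allowed. It reasoned that the methyl carbon-hydrogen bond would resist, since it mistook that bond for a strong and unactivated one, when the bond is in fact allylic and so activated. It thought the passage to oxygen would run through a bent cyclic arrangement. The forecaster expected the dienol to be considerably less stable than the enone, because a carbonyl group would be exchanged for an enol hydroxyl. The forecaster concluded that the step would be clearly endothermic and that the transition state should be displaced toward the product. The forecaster inferred its barrier from the allowed shift and the uphill driving force. The forecaster pictured a late transition state, with H2-C2 stretched and H2-O4 still elongated.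

Things to check, in this order: the barrier, the two lengths at hydrogen, the look of the transition state.

Now the calculation: the level is ωB97M-V/def2-TZVP//B3LYP-D3(BJ)/def2-SVP in the gas phase, the energies are given in enthalpy and a barrier is counted from the minimum at the reactant end of the path, unless something else is named. It sets a reaction energy of 11.3 kcal/mol at ωB97M-V/def2-TZVP//B3LYP-D3(BJ)/def2-SVP in the gas phase, in enthalpy, between the minima at the two ends of the path for the step. How much does a continuum around the molecule move the barrier? In the calculation, the barrier, counted from the reactant at its lowest located minimum, rises by 1.1 kcal/mol on the way from the gas phase into the SMD (solvation model based on density) continuum model of acetonitrile, at B3LYP-D3(BJ)/def2-SVP, in electronic energy. Next to that, the barrier, counted from the reactant at its lowest located minimum, moves by 0.6 kcal/mol on the way from the gas phase into the SMD (solvation model based on density) continuum model of toluene, at B3LYP-D3(BJ)/def2-SVP, in electronic energy: the two values count as about the same. The heights themselves come next. Level after level on the same structures (the saddle point and the minima on both sides, from B3LYP-D3(BJ)/def2-SVP), the barrier in enthalpy above the minimum at the reactant end of the path in the gas phase reads 24.4 kcal/mol at B3LYP-D3(BJ)/def2-SVP, 29.9 kcal/mol at M06-2X/6-31G(d), 27.2 kcal/mol at M06-2X/def2-TZVP, 23.3 kcal/mol at PBE0-D3(BJ)/def2-TZVP and 27.4 kcal/mol at ωB97M-V/def2-TZVP. The blind forecast of 38.0 kcal/mol for the barrier in enthalpy above the minimum at the reactant end of the path at ωB97M-V/def2-TZVP//B3LYP-D3(BJ)/def2-SVP in the gas phase proved 10.6 kcal/mol too high.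

Then the two bonds to hydrogen. The carbon side has H2-C2 at 1.10 Å at the reactant end of the path and H2-C2 at 1.40 Å at the transition state. The forecast of 1.38 Å for H2-C2 proved 0.02 Å too short, which counts as a hit. On the oxygen side, the optimised structures show H2-O4 at 0.97 Å at the product end of the path and H2-O4 at 1.23 Å at the transition state. The forecast of 1.22 Å for H2-O4 proved 0.01 Å too short, which counts as a hit.

For what comes now, by bond order is meant the Wiberg bond order in the IAO basis, by charge the IAO charge, at B3LYP-D3(BJ)/def2-SVP. On the moving atom the charges run from H2 with a charge of 0.16 e at the reactant end of the path to H2 with a charge of 0.27 e at the transition state. The carbon it leaves runs from C2 with a charge of -0.40 e at the reactant end of the path to C2 with a charge of -0.47 e at the transition state. On the oxygen they run from O4 with a charge of -0.43 e at the reactant end of the path to O4 with a charge of -0.44 e at the transition state.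

The saddle point shows H2-O4 with a bond order of 0.43 and H2-C2 with a bond order of 0.43. The carbon skeleton shows C2-C5 with a bond order of 1.36, C7-C3 with a bond order of 1.37 and C5-C7 with a bond order of 1.38. The carbonyl group has C3-O4 with a bond order of 1.40. Then the progress: H2-O4 stands at 52% of its change in bond order, and H2-C2 stands at 56% of its change in bond order. H2-C2 and H2-O4 are about equally far along at the transition state. The two forming and breaking bonds have made 54% of their change in bond order on average at the transition state. The path has a single stage. The blind forecast that the transition state would be late does not hold: the transition state is central.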